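Which bonds are made and broken in `CCC(=O)c1ccccc1[C:7]1=[CH:5][C:3](=[O:4])[C:6](=[O:2])[O:9]1>>CCC(=O)c1ccccc1[C:7]([CH:5]=[C:3]=[O:4])=[O:9].[C-:6]#[O+:2]`?

The step drawn here, read from left to right, is a loss of carbon monoxide from a furan-2,3-dione to an alpha-oxoketene. Two bonds break, O9-C6 and C6-C3, and no pair of atoms that stood apart in the reactant becomes bonded.

Look at the reactant, `CCC(=O)c1ccccc1[C:7]1=[CH:5][C:3](=[O:4])[C:6](=[O:2])[O:9]1`, which holds a five-membered ring of one oxygen and four carbons. By labels, O9 joins C7 and C6, C6 joins C3, C3 joins C5, and a double bond joins C5 to C7. C6 carries O2 and C3 carries O4, each as a carbonyl oxygen, and these two carbonyl carbons are direct neighbours. C5 carries one hydrogen. C7 carries a benzene ring, and the ring position next to that attachment bears a propanoyl group.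

Now take the larger product, `CCC(=O)c1ccccc1[C:7](=[O:9])[CH:5]=[C:3]=[O:4]`. With O9-C6 gone, O9 has C7 as its one partner, and O9-C7 rises to a double bond. C7 is then a ketone carbon, bonded to the benzene ring and to C5. C5-C7 drops to a single bond, and C3-C5 rises to a double bond. With C6-C3 gone as well, C3 has two partners, C5 and O4, each joined to it by a double bond. This is the ketene end of an open chain running through C7, C5 and C3.

The other product is `[C-:6]#[O+:2]`, in which C6 has O2 as its one partner. C6-O2, a double bond in the reactant, is drawn here as a triple bond, with a formal negative charge on C6 and a formal positive charge on O2.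

The energies are electronic, in the gas phase; by reaction energy is meant the difference between the separate, relaxed molecules of the two sides; the two levels differ in how the energy is computed, not in the structures: the geometries are those of B3LYP-D3(BJ)/def2-SVP. This step's reaction energy is 22.0 kcal/mol at B3LYP-D3(BJ)/def2-SVP and 14.3 kcal/mol at B3LYP-D3(BJ)/def2-TZVP; that is a shift of -7.7 kcal/mol. Over 350 counted steps of this class, the shift has a median of -6.6 kcal/mol, eight of ten from -7.7 kcal/mol to -6.1 kcal/mol; this step, one of those counted, lies at the lower end of that span. For a further step in this class, take 6.6 kcal/mol off the value at B3LYP-D3(BJ)/def2-SVP, and the result estimates that step's reaction energy at B3LYP-D3(BJ)/def2-TZVP, usually to within 1.1 kcal/mol (how far that span reaches from its median); the margin is on the shift between the two levels alone, not on how accurate either level is. Worked on this step, 22.0 kcal/mol less 6.6 kcal/mol makes 15.4 kcal/mol, where B3LYP-D3(BJ)/def2-TZVP gives 14.3 kcal/mol; the difference, 1.1 kcal/mol, is inside the margin.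

How often such an estimate holds was counted on some computed cases of the class; for further cases it may hold less often.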